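`C[N:6]=[C:1]=O.N=[C:13]=[CH2:8]>>[H]/N=[C:13]1\[N:6](C)[C:1](=O)[CH2:8]1` is the first reaction and `C/[N:4]=[O+:12]\[CH-:11]O.C[CH3:10]>>C[NH:4][O:12][CH:11](O)[CH2:10]C` is the second reaction. Which of the two has the higher barrier, the closing of a four-membered ring from methyl isocyanate and a ketenimine or the addition of an ethane carbon-hydrogen bond across a charged chain of three atoms, and does the gap between them stay the same from electronic energy to free energy?

I take nothing here on trust. Every atom is checked against its drawing.

Begin with `C[N:6]=[C:1]=O`, methyl isocyanate. A methyl group sits on N6, N6 is doubly bonded to C1, and C1 is doubly bonded to an oxygen atom. Its partner is `N=[C:13]=[CH2:8]`, a ketenimine. The methylene carbon C8 is doubly bonded to C13, and C13 is doubly bonded to a nitrogen atom that carries one hydrogen. In each molecule two double bonds meet at one carbon, C1 in the isocyanate and C13 in the ketenimine. Between these two molecules C1-C8 forms and N6-C13 forms. C8-C13 drops to a single bond, and N6-C1 drops to a single bond too. Trace the atoms round to be sure: C1, C8, C13, N6 and back to C1. The product `[H]/N=[C:13]1\[N:6](C)[C:1](=O)[CH2:8]1` is a ring of four atoms. New in it are a carbonyl group at C1 flanked by the ring nitrogen N6 and the ring methylene C8, and at C13 an imine group that stands outside the ring, its nitrogen still carrying its hydrogen. Now the hydrogens, counted one by one: three on the methyl group, two on C8, one on the imine nitrogen. That makes six bonds to hydrogen, and each of the six stands in the product on the atom where it began.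

The second reaction begins from `C/[N:4]=[O+:12]\[CH-:11]O`. A methyl group sits on N4, N4 is drawn doubly bonded to O12, and O12 bears a formal positive charge. The other neighbour of O12 is C11, which bears a formal negative charge, one hydrogen and a hydroxyl group. The partner is `C[CH3:10]`, ethane, with one of its hydrogens on C10 here called H10. In the second reaction C11-C10 forms, N4-H10 forms and C10-H10 breaks. The ethyl group ends on C11 and the hydrogen ends on N4, the two ends of the chain of three atoms, with O12 between them. The product `C[NH:4][O:12][CH:11](O)[CH2:10]C` is drawn free of formal charges. Its nitrogen-oxygen link is drawn single, N4 has three single bonds, to its methyl group, to the former H10 and to O12, and C11 has four, to its hydrogen, to the hydroxyl oxygen, to O12 and to C10. The product is an open chain. The hydrogens again, one by one: three on the methyl group, one on C11, one on the hydroxyl oxygen, six on ethane, eleven bonds to hydrogen at the start. Ten of them stay where they were, and H10 changes its partner from carbon to nitrogen.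

Side by side, each reaction brings two molecules into one product, each makes one carbon-carbon bond and one bond to nitrogen, and each nitrogen that gains a bond carries a methyl group. The differences run all through the drawings. The first reaction starts from two neutral molecules with paired double bonds and ends in a ring. The second reaction starts from a chain with drawn charges and a saturated hydrocarbon and ends in an open chain. The first product keeps a carbonyl group and an imine group, while the second product has single bonds throughout. On the point of the hydrogen, one or more of the bonds that form or break in the second reaction end at a hydrogen atom, in the first reaction none does; both start from two molecules and end as one.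

Each barrier is counted from the separated molecules; all stand at ωB97M-V/def2-TZVP on geometries from B3LYP-D3(BJ)/def2-SVP in the gas phase. A frequency calculation at B3LYP-D3(BJ)/def2-SVP gives the zero-point and thermal terms; the temperature is 298.15 K. The barrier of the first reaction, kind by kind, in kcal/mol: 25.0 (electronic energy), 25.9 (with zero-point energy), 25.0 (enthalpy), 37.2 (free energy, harmonic, 1 atm), 35.6 (free energy, low modes after Grimme, 1 M). For the second reaction, in kcal/mol: 21.8 in electronic energy, 21.4 with zero-point energy, 20.8 as an enthalpy, 31.6 as a free energy (harmonic, 1 atm), 29.9 as a free energy (low modes after Grimme, 1 M). From 1 atm to 1 M both free-energy barriers fall by 1.9 kcal/mol at 298.15 K (RT ln 24.46): in each reaction two molecules become one saddle point. What is left of the last step once the standard state is set aside, about +0.3 in the first reaction and about +0.3 kcal/mol in the second, is the low modes' treatment after Grimme.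

For the ring closure set against the ethane addition, the first reaction's barrier is the higher in both: by 3.2 kcal/mol in electronic energy and by 5.7 kcal/mol in free energy (low modes after Grimme, 1 M), a gap wider by 2.5 kcal/mol. Set the six resting hydrogens of the ring closure beside the moving hydrogen of the ethane addition: with zero-point energy the second reaction's barrier changes by -0.4 and the first reaction's by +0.9 kcal/mol: the lower step, by 1.3 kcal/mol, is the second reaction's. Counted against the bonds to hydrogen in the drawings, above 2,500 cm-1 the first reaction has six modes in the two separate molecules and six at the saddle point, the second eleven and ten; in both the first count equals the number of bonds to hydrogen atoms; in the second reaction one bond to hydrogen breaks, C10-H10, and one such mode is missing at the saddle point; in the first reaction none breaks and none is missing. Between ring closure and ethane addition, the modes above 2,500 cm-1 move the first reaction's barrier by -0.2 and the second's by -4.4 kcal/mol: the second reaction's part is the lower by 4.2 kcal/mol; all other modes together move the first's by +1.1 and the second's by +4.0 kcal/mol. Where ethane gives up H10, in the second reaction all other modes together give back about what the modes above 2,500 cm-1 take. Hydrogen at rest in the ring closure, hydrogen on the move in the ethane addition: as in 72 of 100 pairs of this kind, the reaction with a hydrogen among the atoms whose bonds form or break has the lower zero-point step. Turning to the isocyanate and the ketenimine closing their ring of four, among the 346 reactions from two molecules with no hydrogen among the atoms whose bonds form or break, whose changing bonds close a ring of four, the zero-point step has a median of +1.3 and its first and last tenth at +0.5 and +2.3 kcal/mol: the first reaction's, +0.9 kcal/mol, lies between these two tenths. And for ethane handing H10 from C10 to N4, among the 138 reactions from two molecules, where a hydrogen goes from carbon to nitrogen, the zero-point step has a median of -0.6 and its first and last tenth at -1.5 and +0.2 kcal/mol: the second reaction's, -0.4 kcal/mol, lies between these two tenths.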